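Look at the two four-membered rings on the board, `COc1ccc([C:9]2=[CH:6][C:5](=O)[C@@H:8]2OC)cc1` and `CO[C@@H:8]1[C:5](=O)[CH:6]=[C:9]1O[Si](C)(C)C`. In each, C5 carries the carbonyl oxygen, C8 carries a methoxy group, and C6 and C9 share the ring double bond. What differs? The group on C9: 4-methoxyphenyl in one member, trimethylsiloxy in the other. Which bonds change? C5-C8 breaks. C5-C6 rises to a double bond and C9-C8 rises to a double bond, while C6-C9 drops to a single bond. You can see that the varied group stands on C9, and that C9 is bonded to C8, one end of the breaking bond.

What would you forecast from the structures alone? The forecaster reasoned that an oxygen directly on C9 would feed the carbonyl at C5 through the ring double bond. That should strongly stabilise the trimethylsiloxy reactant. The forecaster expected much of this stabilisation to be lost on the way to the ketene. An aryl ring should feed the carbonyl more weakly, and it should stay conjugated as the ring opens. The forecaster concluded that the 4-methoxyphenyl member would have the lower barrier, and it guessed a size for the gap.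

Barriers are counted from the reactant at its lowest located minimum; unless something else is named they are given in electronic energy, in the gas phase, at ωB97M-V/def2-TZVP//B3LYP-D3(BJ)/def2-SVP. The blind forecast that the 4-methoxyphenyl member would have the lower barrier holds: the barrier in electronic energy above the reactant at its lowest located minimum at ωB97M-V/def2-TZVP//B3LYP-D3(BJ)/def2-SVP in the gas phase for the 4-methoxyphenyl member, 37.6 kcal/mol, is lower than that for the trimethylsiloxy member, 38.7 kcal/mol. On the size of the gap, the blind forecast of 2.5 kcal/mol for the gap by which the 4-methoxyphenyl member would lie below the other, both barriers taken in electronic energy above the reactant at its lowest located minimum at ωB97M-V/def2-TZVP//B3LYP-D3(BJ)/def2-SVP in the gas phase, came out 1.4 kcal/mol too large, which counts as a hit. How does that read from one member to the other? The barrier in electronic energy above the reactant at its lowest located minimum at ωB97M-V/def2-TZVP//B3LYP-D3(BJ)/def2-SVP in the gas phase of the 4-methoxyphenyl member lies 1.1 kcal/mol below that of the trimethylsiloxy member.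

Now open up the two transition states. The bond orders are of Wiberg's kind, in the IAO basis, at B3LYP-D3(BJ)/def2-SVP. Take the bond that breaks: how far has C5-C8 come? The share of its change in bond order that C5-C8 has made at the transition state of the trimethylsiloxy member, 60%, and that at the transition state of the 4-methoxyphenyl member, 58%, are about the same. And where on the path does each saddle point stand? The transition state is central in both members. Where does the step end, then? The reaction energy in electronic energy between the separate, relaxed molecules of the two sides at ωB97M-V/def2-TZVP//B3LYP-D3(BJ)/def2-SVP in the gas phase for the trimethylsiloxy member, 5.5 kcal/mol, is higher than that for the 4-methoxyphenyl member, 0.6 kcal/mol. Finally, what do you see from the method behind the geometries? There, the barrier in electronic energy above the reactant at its lowest located minimum at B3LYP-D3(BJ)/def2-SVP in the gas phase for the trimethylsiloxy member, 35.2 kcal/mol, is higher than that for the 4-methoxyphenyl member, 33.5 kcal/mol.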